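`C=C[C:4]#[N+:3][O-:5].CS[C:9]1=[CH:1]C(=O)C=CC1=O`

One group is swapped between these two reactions: the substituent on C9 of the ring partner is methylthio in one and chloro in the other. The methylthio member runs as `C=C[C:4]#[N+:3][O-:5].CS[C:9]1=[CH:1]C(=O)C=CC1=O>>C=C[C:4]1=[N:3][O:5][C@@H:1]2C(=O)C=CC(=O)[C@:9]12SC`. The chloro member starts from `O=C1C=CC(=O)[CH:1]=[C:9]1Cl`, with chlorine on C9 and the ring and its two carbonyl groups left as they were. Both reactions use the same other partner, `C=C[C:4]#[N+:3][O-:5]`, with a vinyl group on C4 and the chain C4, N3, O5.

Reading the drawing, C4-C9 forms and O5-C1 forms, C4-N3 drops from a triple to a double bond, and C9-C1 drops to a single bond. In the product, C4, N3, O5, C1 and C9 make a ring of five atoms, fused to the old six-membered ring. The changed group therefore sits directly on a reacting atom: C9 takes on a new bond, while C1, at the other end of the old double bond, carries a hydrogen and takes on O5.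

That leaves three plain questions. What does the swap do to the barrier? Do the two new bonds look any different at the transition state? Where does each reaction end up?

Energies are given in electronic energy at ωB97M-V/def2-TZVP//B3LYP-D3(BJ)/def2-SVP in the gas phase and a barrier is counted from the separated molecules, unless something else is named. Set the two members side by side and from the chloro member to the methylthio member the barrier in electronic energy above the separated molecules at ωB97M-V/def2-TZVP//B3LYP-D3(BJ)/def2-SVP in the gas phase goes up by 2.3 kcal/mol, from 11.7 kcal/mol to 14.0 kcal/mol.

Now the transition state of each member. The bond to inspect is C4-C9, on the carbon that carries the group, and then O5-C1, at the far end of the old double bond. How long is each, and how far has each travelled? By bond order is meant the Wiberg bond order in the IAO basis, at B3LYP-D3(BJ)/def2-SVP. For this pair, the two members are about the same in the C4-C9 distance, the O5-C1 distance, the share of its change in bond order that C4-C9 has made and the share of its change in bond order that O5-C1 has made, all at the transition state. Along the path from the separated molecules to the product, the transition state is early in both members.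

The step ends in the fused product, `C=CC1=NO[C@@H]2C(=O)C=CC(=O)[C@]12SC` for the methylthio member and `C=CC1=NO[C@H]2C(=O)C=CC(=O)[C@@]12Cl` for the chloro member. For these two endpoints, the reaction energy in electronic energy between the separate, relaxed molecules of the two sides at ωB97M-V/def2-TZVP//B3LYP-D3(BJ)/def2-SVP in the gas phase for the methylthio member, -36.4 kcal/mol, is higher than that for the chloro member, -38.3 kcal/mol.

What do the two barriers look like with the method that made the geometries? The barrier in electronic energy above the separated molecules at B3LYP-D3(BJ)/def2-SVP in the gas phase for the chloro member, 7.1 kcal/mol, is lower than that for the methylthio member, 9.7 kcal/mol.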